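At what point of its path does the saddle point lie for the step `CC(=O)[N-:9][N+:7](C)=[CH2:8].N#CC[CH:3]=[CH2:5]>>CC(=O)[N:9]1[N:7](C)[CH2:8][C@@H:3](CC#N)[CH2:5]1`, and where does that place the step among others of its class?

Two bonds have to be made, C8-C3 and N9-C5. Nothing is broken outright: C8-N7 drops to a single bond, C3-C5 drops to a single bond, and the nitrogen-nitrogen bond stays in place. As drawn, from left to right, this step is a 1,3-dipolar cycloaddition of an azomethine imine to an alkene.

The azomethine imine `CC(=O)[N-:9][N+:7](C)=[CH2:8]` is an open chain of three reacting atoms, C8, N7 and N9. C8 is a methylene end, joined by a double bond to N7. N7 carries the positive formal charge and a methyl group, and it is joined by a single bond to N9. N9 carries the negative formal charge and an acetyl group, whose carbonyl carbon is bonded directly to N9. The alkene `N#CC[CH:3]=[CH2:5]` brings two reacting carbons. C5 is its terminal methylene carbon. C3 is the inner alkene carbon; it bears one hydrogen and a cyanomethyl group, so the cyano group stands one methylene away from C3.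

The new connections pair the ends of the two partners: the methylene end C8 goes to the substituted carbon C3, and the acylated nitrogen N9 goes to the terminal carbon C5. Read around from N9, the chain runs through N7, C8, C3 and C5 and back to N9, so a ring closes. The product `CC(=O)[N:9]1[CH2:5][C@H:3](CC#N)[CH2:8][N:7]1C` is a saturated ring of five atoms, two adjacent nitrogens and three carbons. In it N9 bears the acetyl group, N7 the methyl group and C3 the cyanomethyl group, with the configuration at C3 drawn as a defined one; both formal charges are gone, and C8 and C5 are ring methylene groups. The path passes through the exo transition state, and it was traced from the saddle point down to both ends.

Energies are electronic, at B3LYP-D3(BJ)/def2-SVP in the gas phase, counted from the complex of the two partners; how far a bond has come means the share made of its change in Wiberg bond order between the path's two ends. 11.3 kcal/mol up to the saddle point, -37.6 kcal/mol from end to end of the path. The saddle point in numbers: C8-C3 2.28 Å (bond order 0.33) and N9-C5 2.23 Å (bond order 0.31).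

32%: so far, on the mean, the two forming bonds have come at the saddle point; over 120 steps of the class, computed alike, the median is 31%, and the middle eight tenths run from 27% to 34%: this step lies inside that span. Up to a reaction energy of -37.5 kcal/mol, their median, these steps make up the more downhill half, with saddle points at a median of 31%; the other half at 32%: within a point of each other: in this class the two halves do not part; this step is of the more downhill half. Taken class by class, 87 classes computed alike: the classes' saddle points lie at a median of 27% in the third with the most downhill median reaction energies (-107.9 kcal/mol to -31.5 kcal/mol), 39% in the middle third, 51% in the third at the uphill end (-9.5 kcal/mol to +39.7 kcal/mol); this step's class, at -37.5 kcal/mol, belongs to the first third; for related steps textbooks know this direction, the more downhill the earlier the saddle point, as the Hammond postulate. Eight of ten or more of the steps of this step's class keep within 4 points of its median; allow for as much on a next step of the class.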